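`[Cu:2]<-1([B:3]2OC(C(C)(O2)C)(C)C)(<-[CH:4](Cc2c(Cl)nc3c(c2C)cc(c(N)n3)C(=O)N)=[CH2:1]1)<-[C:5]1N(c2c(C)cccc2C)C=CN1c1c(C)cccc1C`

Next to Cu2 sit a pinacol boryl group, joined through B3, and the terminal alkene C4-C1, whose inner carbon C4 carries a benzylic chain ending in a chlorinated fused aromatic ring system. The step runs as follows: `[Cu:2]<-1([B:3]2OC(C(C)(O2)C)(C)C)(<-[CH:4](Cc2c(Cl)nc3c(c2C)cc(c(N)n3)C(=O)N)=[CH2:1]1)<-[C:5]1N(c2c(C)cccc2C)C=CN1c1c(C)cccc1C>>[Cu:2]([C@@H:4]([CH2:1][B:3]1OC(C)(C)C(O1)(C)C)Cc1c(Cl)nc2nc(N)c(C(=O)N)cc2c1C)<-[C:5]1N(C=CN1c1c(C)cccc1C)c1c(cccc1C)C`. The ligands of Cu2 at the start include a dixylyl imidazolylidene carbene. An arrow shows a ligand atom that lends electrons to the metal, and arrows from neighbouring carbons stand together for one side-on hold. In kind, the step is an insertion of an alkene into a copper-boron bond that leaves copper on the inner carbon. In the drawing C1-B3 forms while Cu2-B3 and Cu2-C1 break. The drawing set the direction of addition, the calculation did not choose it, and the direction with Cu2 on C1 is not covered here. OrbMol v2 (a neural network potential) supplied both geometries and energies; OrbMol v2 approximates ωB97M-V/def2-TZVPD, and a small network trained at this level on similar steps corrected both geometries and energies. The complex was treated as a singlet throughout. No other reactive group of the molecule was tried.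

The forecaster had the drawing, the kind of step, the method and a note on the starting form, but no number. The forecaster reasoned that the boryl group was a strong sigma donor held by a weak, polar bond, with an empty boron orbital able to accept density from the alkene. It judged the side-on alkene only modestly held, and it expected C1, the unhindered terminal carbon, to attack B3 through a four-centred arrangement while C4 slid into a firm bond with copper. It reasoned that the alkyl chain on C4 gave no electronic activation, and it expected a moderate barrier rather than a tiny one. It judged the carbene a strong donor that allowed the necessary bending without much strain, and it expected the chlorinated ring system to act only through weak contacts. The forecaster reasoned that trading a copper-boron bond and an alkene pi bond for a strong carbon-boron bond and a copper-alkyl bond, with relaxation to a nearly linear copper, made the step clearly downhill. It expected an early to middling saddle point, with Cu2-B3 stretching only a little as boron stayed partly bridged between copper and C1.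

The scale is gas-phase electronic energy, from the starting minimum. The calculation found a saddle point 13.8 kcal/mol above the start. The barrier rests on a single starting conformer. For the barrier the forecast was 12.0 kcal/mol, 1.8 kcal/mol too low. The second minimum sits 19.2 kcal/mol below the first. On end minus start the forecaster said -24.0 kcal/mol, which is 4.8 kcal/mol too low. The profile also carries a return barrier of 33.0 kcal/mol. Zero-point energy is left out of the electronic energies. Cu2-B3 is 2.05 Å at the start and 2.07 Å at the transition state. On Cu2-B3 at the transition state the forecaster gave 2.14 Å, which is 0.07 Å too long. Cu2-C1 is 2.19 Å at the start, 1.98 Å in the transition state and 2.77 Å at the end. Cu2-C4 is 2.03 Å at the transition state, against 2.34 Å at the start and 1.95 Å at the end. C4-C1 runs from 1.35 Å through 1.47 Å at the saddle point to 1.55 Å. Cu2-C5 is 1.99 Å at the start, 1.90 Å in the transition structure and 1.93 Å at the end. C1-B3 is 1.56 Å at the end. No length is given for C1-B3 at the saddle point, where the method is less certain. Only this step of the cycle was computed.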